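`O=[C:2]=[CH:9]F.CCC[CH:3]=[O:1]>>CCC[C@@H:3]1[C@H:9](F)[C:2](=O)[O:1]1`

`O=[C:2]=[CH:9]Cl.CCC[CH:3]=[O:1]>>CCC[C@@H:3]1[C@H:9](Cl)[C:2](=O)[O:1]1`

Read from left to right, both reactions drawn here are of one class: each is a [2+2] cycloaddition of a ketene with a carbonyl compound to a beta-lactone.

Same aldehyde in the fluoro member and the chloro member: butanal, `CCC[CH:3]=[O:1]`, with C3 as its carbonyl carbon, O1 as its oxygen and a propyl chain on C3. Same ketene skeleton too: C2 is the central carbon, double-bonded to its own oxygen and to C9, and C9 carries one hydrogen and the one group that differs. In the fluoro member, `O=[C:2]=[CH:9]F`, that group is fluorine; in the chloro member, `O=[C:2]=[CH:9]Cl`, it is chlorine. The changed group sits directly on C9, a reacting atom that gains a bond. Two bonds form in each reaction: C9-C3 and C2-O1. No bond breaks as drawn: C9-C2 drops to a single bond, and C3-O1 drops to a single bond. The products are `CCC[C@H:3]1[O:1][C:2](=O)[C@H:9]1F` and `CCC[C@H:3]1[O:1][C:2](=O)[C@H:9]1Cl`, each a beta-lactone with a four-membered ring. C2 keeps its own oxygen as a carbonyl, the halogen stays on C9 and the propyl chain stays on C3.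

The kind of energy and the level stay the same throughout: electronic energy, at B3LYP-D3(BJ)/def2-SVP; two barriers that lie 1.0 kcal/mol or less apart count as too close to call; the geometries come from the gas phase for both media; for either member a barrier is the height above the separated molecules. The barriers in the gas phase are 8.8 kcal/mol for the fluoro member and 13.4 kcal/mol for the chloro member: the fluoro member has the lower one, by 4.6 kcal/mol. For the fluoro member the barrier in a conductor-like polarizable continuum model of toluene is 9.4 kcal/mol, for the chloro member it is 13.7 kcal/mol: the fluoro member has the lower one, by 4.3 kcal/mol. Going from the gas phase to the conductor-like model of toluene, the barrier of the fluoro member moves by +0.6 kcal/mol, that of the chloro member by +0.3 kcal/mol; the chloro member's barrier less the fluoro member's makes a gap of +4.6 kcal/mol before the change and of +4.3 kcal/mol after, a move of 0.3 kcal/mol. Taking the counted pairs of the class together, 458 pairs of 356 reactions, 0.5 kcal/mol is the median size of a barrier's move and 0.3 kcal/mol that of a gap's; eight of ten gaps move by 0.7 kcal/mol or less; 335 of the pairs have a gap that is called in the gas phase: in the conductor-like model of toluene the order is kept in 318 of these, turned round in none and too close to call in 17; the count holds this pair too. If a further pair of this class is in question, the gap in the conductor-like model of toluene is usually found within 0.7 kcal/mol of the gap in the gas phase; against a gap's 0.3 kcal/mol, a barrier's own median move is 0.5 kcal/mol: more, but not twice as much; the 0.7 kcal/mol comes from the spread of the gaps' moves and holds nothing of the error of the continuum model. This pair's gap moves by 0.3 kcal/mol, within the 0.7 kcal/mol that eight of ten keep; the order of the two holds, with the fluoro member the lower in the gas phase as in the conductor-like model of toluene.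

How often such an estimate holds was counted on some computed cases of the class; for further cases it may hold less often.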